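On seeing `COC(=O)[C:1]1=[CH:8][C@@H:2]2[C@@H](Cl)[C@H](C)[C@H:7]1[O:4][C:9]2=O>>COC(=O)[C:1]1=[CH:7][C@@H](C)[C@H](Cl)[CH:2]=[CH:8]1.O=[C:9]=[O:4]`, the thought goes straight to the lactone bridge: what leaves, and what has to give way for it?

The step drawn here, read from left to right, is a retro-Diels-Alder loss of carbon dioxide from the bicyclic adduct of a 2-pyrone and an alkene.

Read the drawing with care. The ester group stands on C1, and C1 carries the ring double bond to C8. A carbocycle of six atoms runs through C1, C8, C2, the chlorine-bearing carbon, the methyl-bearing carbon and C7. The bridge from C2 to C7 consists of the carbonyl carbon C9 and the ring oxygen O4. Two bonds break, C2-C9 and C7-O4. C2-C8 rises to a double bond, and so does C1-C7, while C8-C1 drops to a single bond. O4-C9 rises to a double bond as well. C9 and O4 leave as carbon dioxide, and the carbocycle remains as a diene bearing the ester group.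

Three things have to be known about this step: how high the climb is, how long the two breaking bonds are at the saddle point, and what the transition state looks like.

The forecaster reasoned that the ring would gain conjugation as the bridge left. It thought that this gain would ease the loss of carbon dioxide. The forecaster assumed that the chloro and methyl substituents and the conjugating ester would ease it further. From these points the forecaster inferred one figure for the barrier. The forecaster judged the carbon-oxygen bond to be the weaker and the more polar of the two. It expected that bond to be stretched further than the carbon-carbon bond at the transition state, and it guessed a length for each. The forecaster concluded that both bonds would be appreciably elongated there, and it judged the transition state central.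

Any energy needs its ground stated, so that comes next. The level is ωB97M-V/def2-TZVP//B3LYP-D3(BJ)/def2-SVP in the gas phase and the energies are given in electronic energy, unless something else is named; a barrier is counted from the reactant at its lowest located minimum.

How do the two sides stand against each other? The calculation gives a -3.2 kcal/mol reaction energy in electronic energy between the separate, relaxed molecules of the two sides at ωB97M-V/def2-TZVP//B3LYP-D3(BJ)/def2-SVP in the gas phase. And what does it take to get across? The climb comes out as a barrier of 38.9 kcal/mol in electronic energy above the reactant at its lowest located minimum at ωB97M-V/def2-TZVP//B3LYP-D3(BJ)/def2-SVP in the gas phase. The blind forecast of 30.0 kcal/mol for the barrier in electronic energy above the reactant at its lowest located minimum at ωB97M-V/def2-TZVP//B3LYP-D3(BJ)/def2-SVP in the gas phase was 8.9 kcal/mol too low.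

The next thing to ask about is geometry. What do the two breaking bonds measure at the outset? The optimised structure has C2-C9 measuring 1.53 Å at the reactant end of the path and C7-O4 measuring 1.45 Å. How far apart are those atoms at the saddle point? For the carbon-carbon bond, the path arrives at C2-C9 measuring 1.84 Å at the transition state. The forecast of 2.10 Å for C2-C9 was 0.26 Å too long. And the carbon-oxygen bond? Here stands C7-O4 measuring 2.12 Å; the forecast of 2.20 Å for C7-O4 was 0.08 Å too long, which counts as a hit.

A length leaves open how much bonding remains, and that has to be asked as well. Charges are IAO charges and bond orders are Wiberg bond orders in the IAO basis, at B3LYP-D3(BJ)/def2-SVP. The two breaking bonds show C2-C9 with a bond order of 0.53 at the transition state and C7-O4 with a bond order of 0.30. What of the bonds in the ring? There the calculation has C2-C8 with a bond order of 1.30, C1-C7 with a bond order of 1.36 and C8-C1 with a bond order of 1.39. The departing fragment carries O4-C9 with a bond order of 1.52.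

How far along their way does that put the two breaking bonds? C2-C9 has covered 43% of the way to its product bond order, and C7-O4 has covered 67% of the way to its product bond order. At the transition state, C7-O4 is further along than C2-C9. On average the two breaking bonds stand at 55% of their change in bond order at the transition state, with a synchronicity of 0.78 at the transition state. Along the path the bonds change in one stage.

What, then, does the transition state look like? The blind forecast that the transition state would be central holds: this is a central transition state.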